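In `C(NCCN(CCCN)C)(c1ccc(cc1)-[c:10]1[n:2][n:9][c:6]([n:11][n:7]1)C)=O.[C@@H]12C[C@H](CC2)[CH:8]=[CH:4]1>>[N:2]1=[N:9][C@@:6]2([C@@H:4]3[C@@H:8]([C@H]4CC[C@@H]3C4)[C@@:10]1(c1ccc(cc1)C(NCCN(C)CCCN)=O)[N:7]=[N:11]2)C`, the bonds that have to be made are C10-C8 and C6-C4. As drawn, no bond between two atoms is lost outright; what gives way is multiple bonding. C8-C4 becomes a single bond. In the ring of the substrate, N2-C10, C10-N7, C6-N9 and C6-N11 each drop to a single bond, while N9-N2 and N7-N11 each rise to a double bond. In kind, the step is a cycloaddition of an alkene to a tetrazine, as far as the bicycle that still holds nitrogen.

The reacting atoms carry unlike groups. C10 bears the benzene ring, which carries the amide chain; C6 bears a methyl group. C8 and C4 each have one hydrogen, and each is bonded to a bridgehead carbon of the norbornene. In the substrate, C10 and C6 stand across the ring from each other, with N2 and N9 between them on one side and N7 and N11 on the other. In the product, these nitrogen pairs form two bridges between C10 and C6, and the carbons C8 and C4 form the remaining bridge. Both energies and geometries were computed with a neural network potential named OrbMol v2. The potential imitates ωB97M-V with def2-TZVPD. A small network taught on like steps at the potential's target DFT level corrected both geometries and energies.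

The aryl group and the methyl group make the two ends of the substrate different. Are the two contacts equally long at the transition state? C10-C8 at the saddle, 2.19 Å, is longer than C6-C4, 2.15 Å. GFN2-xTB yielded charges and Wiberg bond orders. How far have these contacts and the bonds around them changed in this one picture? The new bonds show a C10-C8 bond order of 0.27 at the transition state beside a C6-C4 bond order of 0.30. The alkene bond of the norbornene shows a C8-C4 bond order of 1.52. Around C10, the ring has an N2-C10 bond order of 1.21 and a C10-N7 bond order of 1.25. Around C6, it has a C6-N9 bond order of 1.22 and a C6-N11 bond order of 1.25. The nitrogen-nitrogen bonds show an N9-N2 bond order of 1.56 and an N7-N11 bond order of 1.51.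

Does charge pass between the partners, and in which direction? The norbornene has given up electron density at the transition state, and the substrate has taken up electron density at the saddle point.

How high does the barrier lie, and what is the energy balance of the step? Values are gas-phase electronic energy, counted from the partners' complex. For this step the calculation shows an activation barrier of 15.4 kcal/mol. On the product side stands an energy change of -22.2 kcal/mol between the two end minima. The start is one located arrangement of the partners, in one conformer, which need not be the lowest.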